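What is the barrier of the step `COC(=O)c1ccc[c:1](=[O:7])[nH:4]1.[OH2:6]>>COC(=O)c1ccc[c:1]([OH:7])[n:4]1.[OH2:6]`, and which numbers can stand under that one word?

Two bonds form, H4-O6 and O7-H6, and two break, H4-N4 and O6-H6. The water molecule takes H4 from the ring nitrogen N4 with its oxygen O6 and hands its own H6 to O7. C1-O7 drops to a single bond. The ring of the reactant holds six atoms and carries an ester group, and that group stays untouched on both sides of the arrow. The water on the left and the water on the right are the same compound, yet they differ in their hydrogens: H6 has gone into the hydroxyl group of the product, and H4 has arrived in the new water.

The step drawn here, read from left to right, is a tautomerisation by a 1,3-proton shift over one relay molecule.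

How high does the saddle point of this relay stand, and what happens to that height when the kind of energy is exchanged, and when the level is exchanged?

Energies are given in electronic energy at ωB97M-V/def2-TZVP//B3LYP-D3(BJ)/ma-def2-SVP (with p functions on hydrogen) in a conductor-like polarizable continuum model of water, unless something else is named, and a barrier is counted from the separated molecules; the geometries were optimised in that medium too. On that footing the step has a barrier in electronic energy above the separated molecules at ωB97M-V/def2-TZVP//B3LYP-D3(BJ)/ma-def2-SVP (with p functions on hydrogen) in a conductor-like polarizable continuum model of water that comes to 10.9 kcal/mol.

From the bare electronic energy we now go through the other kinds in turn. With the zero-point term in place, the step shows a barrier in electronic energy with zero-point energy above the separated molecules at ωB97M-V/def2-TZVP//B3LYP-D3(BJ)/ma-def2-SVP (with p functions on hydrogen) in a conductor-like polarizable continuum model of water that comes to 8.1 kcal/mol.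

The enthalpy of activation is the difference in enthalpy between the saddle point and the starting point of the count, with the vibrational, rotational and translational heat terms and the pressure-volume term included beside the electronic energy. For this saddle point the calculation finds a barrier in enthalpy above the separated molecules at ωB97M-V/def2-TZVP//B3LYP-D3(BJ)/ma-def2-SVP (with p functions on hydrogen) in a conductor-like polarizable continuum model of water that comes to 6.8 kcal/mol.

Free energy comes next, and here the step has a barrier in free energy (harmonic, 1 atm) above the separated molecules at ωB97M-V/def2-TZVP//B3LYP-D3(BJ)/ma-def2-SVP (with p functions on hydrogen) in a conductor-like polarizable continuum model of water that comes to 17.9 kcal/mol. How does the treatment of the low modes enter? It leads to a barrier in free energy (low modes after Grimme, 1 atm) above the separated molecules at ωB97M-V/def2-TZVP//B3LYP-D3(BJ)/ma-def2-SVP (with p functions on hydrogen) in a conductor-like polarizable continuum model of water that comes to 18.1 kcal/mol. The standard state is the last thing in the sequence to be exchanged. The harmonic treatment then gives a barrier in free energy (harmonic, 1 M) above the separated molecules at ωB97M-V/def2-TZVP//B3LYP-D3(BJ)/ma-def2-SVP (with p functions on hydrogen) in a conductor-like polarizable continuum model of water that comes to 16.0 kcal/mol, and the treatment of the low modes gives a barrier in free energy (low modes after Grimme, 1 M) above the separated molecules at ωB97M-V/def2-TZVP//B3LYP-D3(BJ)/ma-def2-SVP (with p functions on hydrogen) in a conductor-like polarizable continuum model of water that comes to 16.2 kcal/mol.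

Each passage can also be stated as a shift from the bare electronic energy. The barrier, counted from the separated molecules, falls by 2.8 kcal/mol when electronic energy with zero-point energy takes the place of electronic energy at B3LYP-D3(BJ)/ma-def2-SVP (with p functions on hydrogen) in a conductor-like polarizable continuum model of water, and the barrier, counted from the separated molecules, falls by 4.1 kcal/mol when enthalpy takes the place of electronic energy at B3LYP-D3(BJ)/ma-def2-SVP (with p functions on hydrogen) in a conductor-like polarizable continuum model of water. The barrier, counted from the separated molecules, rises by 5.3 kcal/mol when free energy (low modes after Grimme, 1 M) takes the place of electronic energy at B3LYP-D3(BJ)/ma-def2-SVP (with p functions on hydrogen) in a conductor-like polarizable continuum model of water.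

Now hold the kind of energy at the bare electronic energy, keep the geometries as well, and exchange only the method used for the energy. What does each method give? One set of structures, the saddle point and the minima on both sides as optimised at B3LYP-D3(BJ)/ma-def2-SVP (with p functions on hydrogen), gives a barrier in electronic energy above the separated molecules in a conductor-like polarizable continuum model of water of 9.9 kcal/mol at B3LYP-D3(BJ)/ma-def2-SVP (with p functions on hydrogen), 10.5 kcal/mol at B3LYP-D3(BJ)/def2-TZVP, 9.4 kcal/mol at M06-2X/def2-TZVP, 12.9 kcal/mol at ωB97X-D/def2-TZVP and 10.9 kcal/mol at ωB97M-V/def2-TZVP.

Where does the step lead? The step has a reaction energy in electronic energy between the minima at the two ends of the path at B3LYP-D3(BJ)/ma-def2-SVP (with p functions on hydrogen) in a conductor-like polarizable continuum model of water that comes to 4.0 kcal/mol. The calculation also gives a reaction energy in electronic energy between the minima at the two ends of the path at ωB97M-V/def2-TZVP//B3LYP-D3(BJ)/ma-def2-SVP (with p functions on hydrogen) in a conductor-like polarizable continuum model of water that comes to 1.8 kcal/mol.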